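Which bonds have to be made and broken in `CC(C)[C:2](=[O:10])[CH:9]=[C:8]=[O:1].C[C:4]#[CH:3]>>CC(C)[c:2]1[o:10][cH:3][c:4](C)[c:8](=[O:1])[cH:9]1`, and what margin do I keep on its barrier?

The step drawn here, read from left to right, is a [4+2] cycloaddition of an alpha-oxoketene with an alkyne to a 4H-pyran-4-one.

Take the bonds one at a time. Two bonds form, and none breaks. O10-C3 joins the ketone oxygen to the terminal alkyne carbon, and C8-C4 joins the ketene carbon that bears O1 to the alkyne carbon that bears the methyl group. Now look at the two molecules. The first is an isopropyl ketone: its carbonyl carbon C2 carries the isopropyl group and is joined through C9, which bears one hydrogen, to the ketene carbon C8. The second is propyne, with one hydrogen on C3. Several drawn bond orders change as well. C2-C9 rises to a double bond, while O10-C2 drops to a single bond and C9-C8 drops to a single bond. The triple bond C3-C4 becomes a double bond. The product ring has six atoms, in the sequence O10, C3, C4, C8, C9, C2, and O1 stands on C8 as a ring ketone oxygen.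

The structures are the gas-phase ones throughout, and a solvent model is laid on them in single-point calculations; as its zero a barrier has the separated molecules; the level is B3LYP-D3(BJ)/def2-SVP throughout, and the kind of energy is electronic. This step's barrier stands at 17.3 kcal/mol in the gas phase and at 20.6 kcal/mol in a conductor-like polarizable continuum model of acetonitrile, a shift of +3.3 kcal/mol with the change of medium. With 277 steps of this class counted, the barrier shifts by a median of +2.6 kcal/mol, in eight of ten steps by +1.4 kcal/mol to +3.3 kcal/mol; this step belongs to those counted and lies at the upper edge of that span. As for a further step of this class, the estimate of the barrier in the conductor-like model of acetonitrile is the value in the gas phase plus 2.6 kcal/mol, in most cases within 1.2 kcal/mol, the span's greatest distance from the median; the margin takes up the spread of the shift: how near a continuum model comes to a real solvent is another matter. Worked through for this step, 17.3 kcal/mol plus 2.6 kcal/mol equals 19.9 kcal/mol; in the conductor-like model of acetonitrile the calculation finds 20.6 kcal/mol, a distance of 0.7 kcal/mol, inside the margin; had nothing been added, 3.3 kcal/mol would lie between the two.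

How often such an estimate holds was counted on some computed cases of the class; for further cases it may hold less often.

On the same geometries the more reliable ωB97M-V/def2-TZVP gives this step a gas-phase barrier of 25.3 kcal/mol.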